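The forecaster thought of the hydrogen-hydrogen bond on seeing these structures, and expected that bond to be the costly part of the step. On the board we see that partner A is `[H][H]`, which bears Ha and Hb, and partner B is `[H]/[N:5]=[C:4](\N)[C:7]1(N)[CH2:9]O1`, which bears C4, N5, C7 and C9. Partner B holds a three-membered ring of C7, C9 and the oxygen. C7 also bears an amino group and is joined to C4, which bears a second amino group and the imine nitrogen N5.

We can read the rest straight off the drawing. C9-Hb and N5-Ha form, Ha-Hb and C9-C7 break, C4-N5 drops to a single bond, and C7-C4 rises to a double bond. The reacting atoms make a ring of six atoms: Ha, N5, C4, C7, C9 and Hb. The drawn product has three amino groups and a methoxy group on its carbon-carbon double bond.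

Now we follow the forecaster's line of thought. The forecaster reasoned that the hydrogen-hydrogen bond would have to stretch before the new bonds to nitrogen and carbon had grown much. Three things should soften the climb: the three-membered ring should open cheaply, the product should gain stabilisation from its substituents, and N5 should act as a basic acceptor for Ha. The forecaster pictured Ha moving as something like a proton and Hb arriving at C9 as something like a hydride. The forecaster concluded that this help would soften the climb and still leave it above ordinary pericyclic values.

The shape of the saddle point came next in that reasoning. The forecaster reasoned that a step expected to run strongly downhill should have no late transition state. The stretch of the hydrogen-hydrogen bond should dominate, with the new bonds partly made. The forecaster pictured N5-Ha as shorter and more advanced than C9-Hb, and it thought the transition state would be central.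

So we turn to the calculation, and we begin with the height of the climb. One convention before we write an energy on the board: barriers are counted from the separated molecules; unless something else is named they are given in electronic energy, in the gas phase, at ωB97M-V/def2-TZVP//B3LYP-D3(BJ)/def2-SVP. How do the two partners share the climb? The 5.7 kcal/mol of electronic energy to distort partner A, the 56.6 kcal/mol of electronic energy to distort partner B and the electronic interaction energy of -0.7 kcal/mol between them add up to the barrier of 61.6 kcal/mol in electronic energy above the separated molecules at B3LYP-D3(BJ)/def2-SVP in the gas phase. At this level the guess that the hydrogen-hydrogen bond would be the costly part does not hold: distorting partner B costs far more. For the height we carry forward, the calculation arrives at a barrier in electronic energy above the separated molecules at ωB97M-V/def2-TZVP//B3LYP-D3(BJ)/def2-SVP in the gas phase that comes to 71.9 kcal/mol. The blind forecast of 45.0 kcal/mol for the barrier in electronic energy above the separated molecules at ωB97M-V/def2-TZVP//B3LYP-D3(BJ)/def2-SVP in the gas phase was 26.9 kcal/mol too low.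

Turning to the frontier orbitals of the pair, the gap from the HOMO of partner B to the LUMO of partner A at B3LYP-D3(BJ)/def2-SVP, 8.3 eV, is smaller than the gap from the HOMO of partner A to the LUMO of partner B at B3LYP-D3(BJ)/def2-SVP, 12.3 eV.

Now we look at the bonds themselves, one at a time. Bond orders are Wiberg bond orders in the IAO basis and charges are IAO charges, at B3LYP-D3(BJ)/def2-SVP. Take the nitrogen end of the ring of six atoms. Here we find an N5-Ha distance of 1.01 Å at the product end of the path and, on the way to it, an N5-Ha distance of 1.54 Å at the transition state. The forecast of 1.25 Å for N5-Ha was 0.29 Å too short.

The carbon end is the next thing to write down. The optimised path has a C9-Hb distance of 1.11 Å at the product end of the path and, on the way to it, a C9-Hb distance of 1.74 Å at the transition state. The forecast of 1.55 Å for C9-Hb was 0.19 Å too short.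

What about the two bonds that break? The hydrogen pair shows an Ha-Hb distance of 0.77 Å at the reactant end of the path and an Ha-Hb distance of 0.90 Å at the transition state. In the ring of partner B we read a C9-C7 distance of 1.47 Å at the reactant end of the path and a C9-C7 distance of 1.98 Å at the transition state.

How does the whole change run along the path? Along the path the bonds change in one stage, and the calculation assigns a synchronicity of 0.82 at the transition state. Within that single passage, along the path C9-C7 changes before N5-Ha.

How far has each bond come at the saddle point? For the two bonds that form, N5-Ha has made 29% of its change in bond order at the transition state, and C9-Hb has made 28% of its change in bond order. For the two that break, Ha-Hb has made 37% of its change in bond order, and C9-C7 has made 60% of its change in bond order. The guess that the stretch of the hydrogen-hydrogen bond would dominate does not hold: C9-C7 has come further. Across the whole set, the four forming and breaking bonds have made 39% of their change in bond order on average. The blind forecast that the transition state would be central does not hold: the saddle point is early.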